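`CC(=O)/[CH:1]=[S+:5]/[O-:4].C[C:8](C)=[CH:3]CC#N`

Five atoms make up the ring in which the bonds change: C1, S5, O4, C8 and C3. The step as drawn is `CC(=O)/[CH:1]=[S+:5]/[O-:4].C[C:8](C)=[CH:3]CC#N>>CC(=O)[C@H:1]1[S:5][O:4][C:8](C)(C)[C@H:3]1CC#N`. As drawn, from left to right, this step is a 1,3-dipolar cycloaddition of a sulfine (a thiocarbonyl oxide) to an alkene. This sulfine has two forms, and this step starts from the one with the larger group on carbon across from the oxygen; its barrier and reaction energy count from that form alone. Partner A is `CC(=O)/[CH:1]=[S+:5]/[O-:4]`, which bears C1, O4 and S5, and partner B is `C[C:8](C)=[CH:3]CC#N`, which bears C3 and C8.

I read the drawing atom by atom. In partner A, C1 carries a hydrogen and an acetyl group and is double-bonded to S5. That sulfur has a formal plus charge, and O4 on it has a formal minus charge. In partner B, C8 carries two methyl groups, C3 carries a hydrogen and the cyanomethyl group, and a double bond joins them. Two bonds form, C1-C3 and O4-C8, and these close a five-membered ring with sulfur and oxygen side by side. C1-S5 drops to a single bond, and C3-C8 drops to a single bond.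

Three things are open from the drawing. Does the path pass through anything on the way to the ring, how long are the new bonds at the saddle point, and which partner hands electrons to the other?

In the calculation, the path runs in one stage. The shape at the saddle point is endo, with the cyanomethyl group as reference, and s-cis for the carbonyl group on C1. The optimised structure has lengths of 2.24 Å for C1-C3 and 2.18 Å for O4-C8 at the transition state. The finished ring has C1-C3 at 1.55 Å at the product end of the path and O4-C8 at 1.45 Å.

Bond orders are Wiberg bond orders in the IAO basis and charges are IAO charges, at B3LYP-D3(BJ)/def2-SVP. How far has each new bond come? The bond order of C1-C3 at the transition state, 0.37, is larger than that of O4-C8, 0.29. C1-C3 stands at 38% of its change in bond order at the transition state, and O4-C8 stands at 31% of its change in bond order. The step has a synchronicity of 0.90 at the transition state. Along the ring the transition state also has C1-S5 with a bond order of 1.27 at the transition state, C3-C8 with a bond order of 1.44 and S5-O4 with a bond order of 1.15. On average the two forming bonds stand at 34% of their change in bond order, and this is an early transition state.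

Which partner gives electrons? Partner B has given up 0.16 e of charge at the transition state, and partner A has taken up 0.16 e of charge at the transition state. At the alkene end, C8 carries 0.04 e on C8 at the reactant end of the path and then 0.13 e on C8 at the transition state.

How high is the climb to this point? Here the level is B3LYP-D3(BJ)/def2-TZVP//B3LYP-D3(BJ)/def2-SVP in the gas phase, energies are told in enthalpy and a barrier is measured from the separated molecules, save where something else is named. The calculation gives a barrier of 13.1 kcal/mol in enthalpy above the separated molecules at B3LYP-D3(BJ)/def2-TZVP//B3LYP-D3(BJ)/def2-SVP in the gas phase. And where does the step end? The ring closes with a reaction energy that comes to -25.0 kcal/mol in enthalpy between the separate, relaxed molecules of the two sides at B3LYP-D3(BJ)/def2-TZVP//B3LYP-D3(BJ)/def2-SVP in the gas phase. For steps of this kind the more reliable ωB97M-V/def2-TZVP puts the reaction energy about 10 kcal/mol lower than B3LYP-D3(BJ)/def2-TZVP does, which would make it about -35 kcal/mol in enthalpy for this step.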